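Question: how high is the barrier, and what does the transition state look like, when `C[NH:3]C` and `N#[C:8][CH:4](N)N` exchange a hydrogen for a cyano group to give `NCN` and `CN(C)C#N`?

The forecaster could see the drawn structures, the list of bonds that change, the level and the medium. It could see no energy, no length and no bond order from the calculation. The structures themselves say this much. The amine nitrogen N3 carries two methyl groups and the hydrogen H3. The carbon C4 carries two amino groups, one hydrogen and the cyano carbon C8. In the products the former H3 sits on C4 and the cyano carbon sits on N3. Two bonds form, C4-H3 and C8-N3. Two bonds break, N3-H3 and C4-C8. The four reacting atoms N3, H3, C4 and C8 close a ring of four atoms at the transition state. For naming, partner A is `C[NH:3]C`, which bears N3 and H3, and partner B is `N#[C:8][CH:4](N)N`, which bears C4 and C8.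

From these structures the forecaster reasoned that an exchange through so small a ring would be costly. It thought that the hydrogen would have to bridge nitrogen and carbon while the cyano carbon would have to bridge carbon and nitrogen. The orbitals were expected to be poorly aligned in such a ring. The forecaster argued that the two amino groups on C4 should loosen the bond to the cyano carbon, and that the lone pair on N3 should help the cyano carbon to engage. Both effects were expected to take something off the cost. The forecaster judged that the two sides would be roughly balanced in energy, so it expected a transition state in the middle of the path. The hydrogen was expected to stand closer to the nitrogen it leaves than to the carbon it reaches. The forecaster reasoned that bonds from carbon to hydrogen are the longer kind, and that the hydrogen transfer would trail the migration of the cyano carbon.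

Now the calculation, beginning with the geometry of the saddle point. The hydrogen in flight is the place to look. On the side that it leaves, the optimised structure has N3-H3 measuring 1.02 Å at the reactant end of the path and N3-H3 measuring 1.24 Å at the transition state. On this length, the forecast of 1.30 Å for N3-H3 was 0.06 Å too long, which counts as a hit. On the side where the hydrogen arrives, the saddle point shows C4-H3 measuring 1.58 Å, and the path ends with C4-H3 measuring 1.11 Å at the product end of the path. The blind forecast of 1.40 Å for C4-H3 at the transition state was 0.18 Å too short. The cyano carbon is the other atom in transit, and the same structure has C8-N3 measuring 1.46 Å and C4-C8 measuring 2.11 Å.

How far has each bond come? A convention is needed here: by bond order is meant the Wiberg bond order in the IAO basis, by charge the IAO charge, at B3LYP-D3(BJ)/def2-SVP. For the two forming bonds, C8-N3 stands at 74% of its change in bond order at the transition state, and C4-H3 stands at 28% of its change in bond order. For the two breaking bonds, C4-C8 stands at 66% of its change in bond order, and N3-H3 stands at 47% of its change in bond order. Over the whole ring, on average the four forming and breaking bonds stand at 54% of their change in bond order. Regarding the place of the saddle point on the path, the blind forecast that the transition state would be central holds: the transition state is central.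

What does the climb cost? The convention for the energies is this: barriers are counted from the complex of the two partners; unless something else is named they are given in electronic energy, in the gas phase, at ωB97M-V/def2-TZVP//B3LYP-D3(BJ)/def2-SVP. The two ends of the path are separated by a 1.6 kcal/mol reaction energy in electronic energy between the minima at the two ends of the path at ωB97M-V/def2-TZVP//B3LYP-D3(BJ)/def2-SVP in the gas phase. Splitting the cost between the two molecules, the electronic distortion energy of partner B at B3LYP-D3(BJ)/def2-SVP in the gas phase, 58.7 kcal/mol, is larger than that of partner A, 24.1 kcal/mol. For the height of the saddle point itself the calculation finds an 89.9 kcal/mol barrier in electronic energy above the complex of the two partners at ωB97M-V/def2-TZVP//B3LYP-D3(BJ)/def2-SVP in the gas phase. Against that number, the blind forecast of 42.0 kcal/mol for the barrier in electronic energy above the complex of the two partners at ωB97M-V/def2-TZVP//B3LYP-D3(BJ)/def2-SVP in the gas phase was 47.9 kcal/mol too low.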